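Look at the drawing first: `CS(=O)(=O)[C:8]([CH:2]=[CH2:4])=[CH2:5].O=C[C:1](F)=[CH2:9]>>CS(=O)(=O)[C:8]1=[CH:2][CH2:4][CH2:9][C@@:1](F)(C=O)[CH2:5]1`. On the sulfone, a methylsulfonyl group sits on C8, an inner carbon of the four-carbon chain C5, C8, C2, C4. C4 and C5 are the two methylene ends of that chain. On the other molecule, C1 carries both a fluorine and a formyl group, while its neighbour C9 is a bare methylene end. C4-C9 and C5-C1 are the new bonds, and a six-membered ring closes. In the product, C2-C8 rises to a double bond, while C4-C2, C8-C5 and C9-C1 each drop to a single bond.

The step drawn here, read from left to right, is a Diels-Alder reaction.

From the structures one would expect the sulfonyl group to pull electron density out of the diene and leave it a poorer donor. The forecaster reasoned that the formyl group activates the alkene as an acceptor. The forecaster expected a larger orbital gap with both partners electron poor, and a larger gap should mean a barrier above that of a plain diene with acrolein. The forecaster reasoned that trading two carbon-carbon pi bonds for two sigma bonds would be strongly downhill. A quaternary centre with fluorine and formyl on it should trim that gain slightly, and the forecaster mistakenly reasoned that the sulfonyl group on a more substituted alkene should trim it as well, though greater substitution normally stabilises an alkene.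

The transition state in question is the exo one, with a ring of six reacting atoms. Unless something else is named, barriers are counted from the separated molecules and given in electronic energy, in the gas phase, at ωB97M-V/def2-TZVP//B3LYP-D3(BJ)/def2-SVP. The calculation arrives at a barrier of 15.6 kcal/mol above the separated molecules, in electronic energy at ωB97M-V/def2-TZVP//B3LYP-D3(BJ)/def2-SVP in the gas phase. The blind forecast of 21.0 kcal/mol for the barrier in electronic energy above the separated molecules at ωB97M-V/def2-TZVP//B3LYP-D3(BJ)/def2-SVP in the gas phase lies 5.4 kcal/mol over the calculated value.

The same climb can be quoted a second way. The path shows a barrier of 19.6 kcal/mol above the complex of the two partners, in electronic energy at ωB97M-V/def2-TZVP//B3LYP-D3(BJ)/def2-SVP in the gas phase.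

Next comes the distance between the two zeros. Counted from the complex of the two partners the barrier in electronic energy at B3LYP-D3(BJ)/def2-SVP in the gas phase is 6.1 kcal/mol higher than counted from the separated molecules. Keep basis-set superposition in mind: with a double-zeta basis, partners that sit close use each other's basis functions, so the complex and the saddle point both come out a few kcal/mol too low relative to the separated molecules.

The method can change too, on one fixed set of structures. The barrier in electronic energy above the separated molecules in the gas phase, always with the saddle point and the minima on both sides as optimised at B3LYP-D3(BJ)/def2-SVP, comes to 8.3 kcal/mol at B3LYP-D3(BJ)/def2-SVP, 16.1 kcal/mol at B3LYP/6-31G(d), 7.5 kcal/mol at B3LYP-D3(BJ)/6-31G(d), 11.6 kcal/mol at B3LYP-D3(BJ)/def2-TZVP and 15.6 kcal/mol at ωB97M-V/def2-TZVP. The shifts against the level of the geometries can be taken one at a time. Here, from B3LYP-D3(BJ)/def2-SVP to B3LYP/6-31G(d)//B3LYP-D3(BJ)/def2-SVP the barrier, counted from the separated molecules, rises by 7.8 kcal/mol; both barriers are in electronic energy in the gas phase. Also, from B3LYP-D3(BJ)/def2-SVP to B3LYP-D3(BJ)/6-31G(d)//B3LYP-D3(BJ)/def2-SVP the barrier, counted from the separated molecules, moves by 0.8 kcal/mol: the two values count as about the same; both barriers are in electronic energy in the gas phase. Finally, from B3LYP-D3(BJ)/def2-SVP to B3LYP-D3(BJ)/def2-TZVP//B3LYP-D3(BJ)/def2-SVP the barrier, counted from the separated molecules, rises by 3.3 kcal/mol; both barriers are in electronic energy in the gas phase.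

That leaves the product. The step closes with a -52.6 kcal/mol reaction energy between the separate, relaxed molecules of the two sides, in electronic energy at ωB97M-V/def2-TZVP//B3LYP-D3(BJ)/def2-SVP in the gas phase. The blind forecast of -33.0 kcal/mol for the reaction energy in electronic energy between the separate, relaxed molecules of the two sides at ωB97M-V/def2-TZVP//B3LYP-D3(BJ)/def2-SVP in the gas phase lies 19.6 kcal/mol over the calculated value. The path itself has a -44.9 kcal/mol reaction energy between the minima at the two ends of the path, in electronic energy at ωB97M-V/def2-TZVP//B3LYP-D3(BJ)/def2-SVP in the gas phase. Its minima also carry a -40.1 kcal/mol reaction energy between the minima at the two ends of the path, in electronic energy at B3LYP-D3(BJ)/def2-SVP in the gas phase.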